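Bonds first, and here is the whole step: `O[C@@H](c1ccccc1)[C@@H]1O[C@@H]1[C:5](c1ccccc1)=[O:4].[RuH2:6]<-1<-2(<-[C-]#[O+])<-[NH:1](CC[P]1(C)C)CC[P]2(C)C>>O[C@@H](c1ccccc1)[C@@H]1O[C@@H]1[C@@H:5](c1ccccc1)[O-:4].[RuH+:6]<-1<-2(<-[C-]#[O+])<-[P](C)(C)CC[NH:1]2CC[P]1(C)C`. In the drawing C5-H6 forms, and Ru6-H6 breaks. The step is the shift of a hydride from a pincer complex of ruthenium to a carbonyl group, as far as the ion pair. The ketone carbon C5 bears a phenyl group and an epoxide ring, and that ring carries a hydroxybenzyl group. Both energies and geometries stem from the neural network potential OrbMol v2. In the starting complex Ru6 holds carbon monoxide and an amine pincer with two dimethylphosphino arms. Ru6 also holds a second hydride besides H6, and H1 sits on N1, the amine nitrogen at the centre of the pincer. This is a single step of the cycle, from a complex treated as formed. Now follow the drawn changes: H6 goes from Ru6 to C5, O4 turns from a ketone oxygen into an alkoxide oxygen with a negative charge, and Ru6 ends up as the cationic partner. The epoxide, the hydroxyl group and the second hydride stay as drawn in both forms.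

Questions to keep in mind. Do the partners already sit together before H6 moves? How far has H6 travelled at the top of the step? What is N1-H1 doing meanwhile? Does H6 fully let go of Ru6? Where does H1 finish?

At the start the two drawn molecules form one complex. Now the middle point, with H6 first: C5-H6 is 1.65 Å at the transition state, and Ru6-H6 is 1.76 Å at the saddle point. On the amine side, O4···H1 is 1.89 Å at the saddle point, and at the transition state N1-H1 comes to 1.03 Å. O4-C5 is 1.25 Å in the transition structure, and Ru6-N1 is 2.18 Å at the transition state. The angle Ru6-H6-C5 is 145° in the transition structure, and the angle N1-H1-O4 measures 148° in the transition structure. Though it is not drawn, at the end H6 is still held by Ru6 as well. At the end H1 is still on N1 and holds O4, and the two ions lie together as a pair. No bond lengths are given for the start and the end, as too few were checked.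

Energies last. OrbMol v2 was fitted to ωB97M-V/def2-TZVPD; a small network trained at this level on similar steps corrected its electronic energies. Zero-point energy is missing from the electronic energies, while a hydrogen moves in this step. Values are gas-phase electronic energy, counted from the first minimum. Going forward, H6 crosses a barrier of 3.5 kcal/mol. Only one starting arrangement and conformer of the partners was followed. Counted from the start, the final form is 2.8 kcal/mol lower, and the ion pair sits behind a return barrier of 6.3 kcal/mol.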